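The bonds to be made and broken can be read, label by label, from the drawn reaction: `C[C:3](=[CH2:1])[C:5](c1ccccc1)=[N+:4]=[N-:6]>>C[C:3]1=[C:5](c2ccccc2)[N:4]=[N:6][CH2:1]1`. As drawn, from left to right, this step is a 1,5-electrocyclisation of a vinyldiazo compound to a 3H-pyrazole. C1-N6 is the new bond on the product side, and it joins the end nitrogen N6 to the end carbon C1. No pair of bonded atoms comes apart in the drawing. Among the existing links, the change is one of bond type. C1-C3 drops to a single bond, and C3-C5 rises to a double bond. The carbon-nitrogen link at C5 is drawn double in the reactant and single in the product.

The reactant is an open chain with a diazo group at C5. N4, the middle nitrogen, carries a formal plus charge, and N6 carries a formal minus charge. C5 bears a phenyl ring and is joined to C3, which bears a methyl group. C1 is the methylene end of the alkene, with two hydrogens.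

The product has a five-membered ring of three carbons and two nitrogens, and it carries no formal charges. Its C1 lies between N6 and C3, and N6 is joined to N4 by a double bond. By reaction energy is meant the difference between the reactant and the product, each at its lowest located minimum; all energies are electronic energies in the gas phase; the two levels differ in how the energy is computed, not in the structures: the geometries are those of B3LYP-D3(BJ)/def2-SVP. At B3LYP-D3(BJ)/def2-SVP this step's reaction energy is -10.7 kcal/mol; at ωB97M-V/def2-TZVP it is -16.4 kcal/mol; that is a shift of -5.7 kcal/mol. Among the 97 steps counted for this class, the shift has a median of -6.7 kcal/mol, eight of ten from -7.8 kcal/mol to -5.7 kcal/mol; this step, one of those counted, lies at the upper end of that span. For a further step in this class, take 6.7 kcal/mol off its reaction energy at B3LYP-D3(BJ)/def2-SVP to estimate the one at ωB97M-V/def2-TZVP, give or take 1.1 kcal/mol, as far as that span reaches from the median; such a margin covers the move from one level to the other and says nothing of the error left at the second. Worked on this step, -10.7 kcal/mol less 6.7 kcal/mol makes -17.4 kcal/mol, where ωB97M-V/def2-TZVP gives -16.4 kcal/mol, 1.0 kcal/mol away, inside the margin.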